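On seeing `C[Si](C)(C)Oc1ccc[c:1](-[c:2]2[n:4][o:8][c:5](=O)[o:7]2)c1>>C[Si](C)(C)Oc1ccc[c:1]([N:4]=[C:2]=[O:7])c1.O=[C:5]=[O:8]`, the forecaster thought at once of a ring coming apart in one coupled motion. The five-membered ring on the left holds C2, N4, O8, C5 and O7, and C5 carries a carbonyl oxygen outside the ring. The aryl ring is bonded to C2 through C1, and a trimethylsilyloxy group stands meta to C1. As drawn, from left to right, this step is a loss of carbon dioxide from a dioxazolone to an isocyanate (the Lossen type). In the drawing, C1-N4 forms, while C1-C2, N4-O8 and C5-O7 break. C5 departs with O8 and its carbonyl oxygen as carbon dioxide. C2, N4 and O7 stay on as the isocyanate, which carries the aryl ring on N4.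

The forecaster reasoned that N4-O8 was the softest link and that its stretching would lead the way. The aryl group was expected to start bridging C2 and N4, and C1-C2 should stretch only moderately at that stage. C5 was thought to let go of O7 only once the ring had largely opened at N4-O8. The forecaster expected C5-O7 to be stretched only slightly beyond a normal single bond at the transition state. The forecaster reasoned that the closed ring and the extensive reorganization of bonds should raise the barrier, and that the weak nitrogen-oxygen bond and the stable products should lower it. The forecaster pictured a saddle point dominated by the nitrogen-oxygen stretch and the onset of aryl bridging, and it concluded that the transition state would be early.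

The calculation locates a saddle point with a single imaginary frequency of 435i cm-1, and the path runs in one stage. The charges are IAO charges and the bond orders are of Wiberg's kind, in the IAO basis, at B3LYP-D3(BJ)/def2-SVP.

What distance separates the aryl ring from C2 on the way up? The reactant has a C1-C2 distance of 1.46 Å at the reactant end of the path, and the optimised saddle point has a C1-C2 distance of 1.53 Å at the transition state. The forecast of 1.75 Å for C1-C2 was 0.22 Å too long.

The other side of the ring comes next, where C5 is bonded to O7 and to O8. For the bond to O7, the path starts from a C5-O7 distance of 1.38 Å at the reactant end of the path and reaches a C5-O7 distance of 2.08 Å at the transition state. The forecast of 1.50 Å for C5-O7 was 0.58 Å too short.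

The remaining bonds both touch N4. The ring bond to O8 starts from an N4-O8 distance of 1.41 Å at the reactant end of the path and reaches an N4-O8 distance of 1.95 Å at the transition state. The new bond to the aryl ring stands at a C1-N4 distance of 2.14 Å and ends with a C1-N4 distance of 1.39 Å at the product end of the path.

What do the ring oxygens carry? O7 has -0.30 e on O7 at the reactant end of the path against -0.46 e on O7 at the transition state. O8 has -0.21 e on O8 at the reactant end of the path against -0.31 e on O8 at the transition state.

Which bond orders describe the same geometry? The three bonds that break show a C1-C2 bond order of 0.84, an N4-O8 bond order of 0.34 and a C5-O7 bond order of 0.23. The bond that forms shows a C1-N4 bond order of 0.18. In the products, C2-O7 gains double-bond character in the isocyanate, and O8-C5 rises to a double bond in carbon dioxide. Their values on the way there are a C2-O7 bond order of 1.48 at the transition state and an O8-C5 bond order of 1.66.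

Which atoms move in the crossing of the saddle point? N4-O8 makes up 42% of the stretching of the four forming and breaking bonds in the imaginary mode, and C5-O7 makes up 36% of the stretching of the four forming and breaking bonds in the imaginary mode. C1-N4 makes up 20% of the stretching of the four forming and breaking bonds in the imaginary mode, and C1-C2 makes up 1% of the stretching of the four forming and breaking bonds in the imaginary mode.

Where along the path does the saddle point stand? N4-O8 has made 66% of its change in bond order at the transition state, and C5-O7 has made 77% of its change in bond order. The guess that N4-O8 would lead and C5-O7 would follow does not hold at the saddle point, where C5-O7 is further along. C1-N4 has made 16% of its change in bond order, and C1-C2 has made 21% of its change in bond order. On average the four forming and breaking bonds stand at 45% of their change in bond order. The blind forecast that the transition state would be early does not hold: the saddle point is central.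

The remaining question is how high the saddle point lies. Energies are given in electronic energy at ωB97X-D/def2-SVP//B3LYP-D3(BJ)/def2-SVP in the gas phase, unless something else is named, and a barrier is counted from the reactant at its lowest located minimum. The whole step has a -39.2 kcal/mol reaction energy in electronic energy between the separate, relaxed molecules of the two sides at ωB97X-D/def2-SVP//B3LYP-D3(BJ)/def2-SVP in the gas phase. Going from the gas phase to a conductor-like polarizable continuum model of acetonitrile at B3LYP-D3(BJ)/def2-SVP, in electronic energy, moves the barrier, counted from the reactant at its lowest located minimum, by 0.9 kcal/mol, which counts as about the same. Going from the gas phase to a conductor-like polarizable continuum model of toluene at B3LYP-D3(BJ)/def2-SVP, in electronic energy, moves the barrier, counted from the reactant at its lowest located minimum, by 0.5 kcal/mol, which counts as about the same. On the geometries optimised at B3LYP-D3(BJ)/def2-SVP, the saddle point's and those of the minima on both sides, the barrier in electronic energy above the reactant at its lowest located minimum in the gas phase comes to 42.5 kcal/mol at B3LYP-D3(BJ)/def2-SVP, 53.1 kcal/mol at M06-2X/6-31G(d), 49.9 kcal/mol at PBE0-D3(BJ)/def2-SVP, 45.5 kcal/mol at ωB97M-V/def2-TZVP and 49.8 kcal/mol at ωB97X-D/def2-SVP. The blind forecast of 34.0 kcal/mol for the barrier in electronic energy above the reactant at its lowest located minimum at ωB97X-D/def2-SVP//B3LYP-D3(BJ)/def2-SVP in the gas phase was 15.8 kcal/mol too low.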